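Which bonds have to be made and broken in `C=C/C=C/[c:7]1o[cH:8][cH:5][cH:1]1.CNC(=O)[CH:9]=[CH2:2]>>C=C/C=C/[C@:7]12O[C@H:8]([CH:5]=[CH:1]1)[C@H:9](C(=O)NC)[CH2:2]2`? C7-C2 and C8-C9 are the two new bonds. C7 and C8 are the two ring carbons bonded to the oxygen of the five-membered ring, and C2 and C9 are the two alkene carbons of `[CH2:2]=[CH:9]C(=O)NC`. No bond breaks outright. C7-C1, C5-C8 and C2-C9 each drop to a single bond, and C1-C5 rises to a double bond. The open chain on C7 keeps its two double bonds as drawn, and the methylcarbamoyl group stays on C9.

As drawn, from left to right, this step is a Diels-Alder reaction.

What does the drawn product look like? A new six-membered ring runs through C7, C1, C5, C8, C9 and C2, and the oxygen now bridges C7 and C8.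

Where do the structures for the energies come from? The saddle point and the minima on both sides were optimised at B3LYP-D3(BJ)/def2-SVP in gas phase. At the saddle point the reacting atoms form a ring of six atoms, and its shape is endo, with the amide carbonyl group s-cis to the reacting double bond beside it. The other two levels are single points on those geometries.

How high is the climb to this saddle point, and what does each level make of it? Unless something else is named, an energy here is an electronic energy at B3LYP-D3(BJ)/def2-SVP in the gas phase and a barrier is counted from the separated molecules. For the geometry's own level, the calculation gives a barrier of 19.6 kcal/mol at B3LYP-D3(BJ)/def2-SVP in the gas phase, in electronic energy, above the separated molecules.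

What comes out at the single points? The first shares its basis set with the level of the geometry, and there the saddle point stands at a barrier of 28.9 kcal/mol at B3LYP/def2-SVP//B3LYP-D3(BJ)/def2-SVP in the gas phase, in electronic energy, above the separated molecules. The second has another functional and another basis set, and for it the computed value is a barrier of 21.3 kcal/mol at ωB97X-D/6-311+G(d,p)//B3LYP-D3(BJ)/def2-SVP in the gas phase, in electronic energy, above the separated molecules.

How do the two sides of the step stand against each other? The level of the geometry gives a -3.0 kcal/mol reaction energy at B3LYP-D3(BJ)/def2-SVP in the gas phase, in electronic energy, between the separate, relaxed molecules of the two sides.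

The first single point yields a 6.0 kcal/mol reaction energy at B3LYP/def2-SVP//B3LYP-D3(BJ)/def2-SVP in the gas phase, in electronic energy, between the separate, relaxed molecules of the two sides.

The second yields a -8.9 kcal/mol reaction energy at ωB97X-D/6-311+G(d,p)//B3LYP-D3(BJ)/def2-SVP in the gas phase, in electronic energy, between the separate, relaxed molecules of the two sides.

How far does each single point stand from the barrier at the geometry's own level? Set against B3LYP-D3(BJ)/def2-SVP, B3LYP/def2-SVP//B3LYP-D3(BJ)/def2-SVP raises the barrier, counted from the separated molecules, by 9.3 kcal/mol; both barriers are in electronic energy in the gas phase. For the second single point, set against B3LYP-D3(BJ)/def2-SVP, ωB97X-D/6-311+G(d,p)//B3LYP-D3(BJ)/def2-SVP raises the barrier, counted from the separated molecules, by 1.7 kcal/mol; both barriers are in electronic energy in the gas phase.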